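The 3-furyl member: `C[C:2](=[O:1])[N:8](C)[Si:5](C)(C)c1ccoc1>>C/[C:2]([O:1][Si:5](C)(C)c1ccoc1)=[N:8]\C`. The acetoxymethyl member: `CC(=O)OC[Si:5](C)(C)[N:8](C)[C:2](C)=[O:1]>>CC(=O)OC[Si:5](C)(C)[O:1]/[C:2](C)=[N:8]/C`. Each of the two reactions drawn here, read from left to right, is a 1,3-shift of a silyl group from nitrogen to oxygen.

Both reactions share one reacting core. Each reactant is a silyl amide in which nitrogen N8 bears a methyl group, the acetyl carbon C2 with its oxygen O1, and the silicon atom Si5. On Si5 stand two methyl groups and one further group. The same changes occur in both members: the bond Si5-O1 forms and the bond Si5-N8 breaks, with N8, C2 and O1 forming the three-atom chain along which the silyl group shifts. C2-O1 drops to a single bond, and N8-C2 rises to a double bond.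

The one group that is changed is the further group on Si5, and it is bound directly to this atom, which both makes and breaks a bond. In the 3-furyl member it is a furan ring, attached to Si5 through a ring carbon. In the acetoxymethyl member it is a methylene carbon attached to Si5 and bearing the single-bonded oxygen of an acetate ester. No bond within either group forms or breaks. The products are silyl imidates: C2 carries its methyl group, O1 and a double bond to N8, N8 keeps its methyl group, and Si5, now on O1, keeps its two methyl groups and the varied group.

A gap is called only where it is larger than 1.0 kcal/mol; the zero of both barriers is the reactant at its lowest located minimum; both kinds of energy rest on the geometries computed at B3LYP-D3(BJ)/def2-SVP, and the harmonic frequencies are computed there too; every barrier below is computed at B3LYP-D3(BJ)/def2-SVP in the gas phase; 298.15 K and 1 atm, ideal gas, are the conditions of the free energies. The 3-furyl member comes to a barrier of 18.3 kcal/mol in electronic energy, the acetoxymethyl member to one of 15.3 kcal/mol; between the two lies a gap of 3.0 kcal/mol, the acetoxymethyl member being the lower. In free energy the calculation gives 16.5 kcal/mol for the 3-furyl member and 13.5 kcal/mol for the acetoxymethyl member: the acetoxymethyl member has the lower barrier, by 3.0 kcal/mol. Going from electronic energy to free energy, the barrier of the 3-furyl member moves by -1.8 kcal/mol, that of the acetoxymethyl member by -1.8 kcal/mol: taken as the acetoxymethyl member's barrier less the 3-furyl member's, the gap is -3.0 kcal/mol before the change and after, the same to the tenth. Among 236 counted pairs that 163 reactions of the class form, 0.6 kcal/mol is the median size of a barrier's move and 0.5 kcal/mol that of a gap's; eight of ten gaps move by 1.2 kcal/mol or less; of the 158 pairs whose gap is called in electronic energy, the order in free energy is the same in 127, the reverse in 2 and too close to call in 29; the class's count takes in this pair too. When a further pair of the class is taken up, the gap in electronic energy carries over to free energy as it is, within 1.2 kcal/mol in eight cases of ten; the barriers themselves move somewhat further: 0.6 kcal/mol in the median against 0.5 kcal/mol, less than twice as far; these numbers are on the change of the kind of energy alone, not on how true the harmonic treatment is. This pair's own move of the gap, 0.0 kcal/mol, lies within the 1.2 kcal/mol that covers eight cases of ten; the acetoxymethyl member has the lower barrier in electronic energy and in free energy alike: the order holds.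

How often such an estimate holds was counted on some computed cases of the class; for further cases it may hold less often.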